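`[CH:9]#[N+:3][NH-:4].CN(C)C(=O)[C:5]1=[CH:7]CCC1`

At the reactant end of the path two separate molecules are present, and neither C9-C7 nor N4-C5 exists. One of them, `[CH:9]#[N+:3][NH-:4]`, is an open chain of three heavy atoms: C9 carries one hydrogen and is triply bonded to N3, which bears a formal positive charge, and N3 is joined to N4, which carries one hydrogen and a formal negative charge. The other, `CN(C)C(=O)[C:5]1=[CH:7]CCC1`, is a ring of five carbon atoms with a double bond between C5 and C7; C5 bears the dimethylamide group, and C7 carries one hydrogen. The step under discussion is drawn as `[CH:9]#[N+:3][NH-:4].CN(C)C(=O)[C:5]1=[CH:7]CCC1>>CN(C)C(=O)[C@@:5]12CCC[C@@H:7]1[CH:9]=[N:3][NH:4]2`. The step drawn here, read from left to right, is a 1,3-dipolar cycloaddition of a nitrile imine to an alkene.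

Two bonds form on the way from left to right: C9-C7 and N4-C5. In the same step, C7-C5 drops to a single bond. The link C9-N3, drawn triple on the left, is drawn double on the right. The drawn product therefore holds a new five-membered ring made of C5, C7, C9, N3 and N4, which shares C5 and C7 with the old ring of five carbon atoms. In that product C5 carries the dimethylamide group, N4, C7 and a methylene carbon, and the formal charges on N3 and N4 are gone from the drawing.

Following this change along the path takes two conventions. Energies are given in electronic energy at B3LYP-D3(BJ)/def2-SVP in the gas phase and a barrier is counted from the complex of the two partners, unless something else is named. In addition, the bond orders are of Wiberg's kind, in the IAO basis. The atom pairs to watch are C9 with C7 and N4 with C5. 26% into the stretch of the path in which the bonds change, the electronic energy at B3LYP-D3(BJ)/def2-SVP in the gas phase stands at 13.7 kcal/mol above the complex of the two partners; C9-C7 is 2.37 Å long (bond order 0.20), N4-C5 is 2.46 Å long (0.16).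

Where does the transition state for closing C9-C7 and N4-C5 lie? The transition state comes at 35% of the stretch of the path in which the bonds change. How high is the barrier to closing the ring of C5, C7, C9, N3 and N4? The calculation gives a barrier of 14.6 kcal/mol at B3LYP-D3(BJ)/def2-SVP in the gas phase, in electronic energy, above the complex of the two partners, and beside it stands a barrier of 15.7 kcal/mol at ωB97M-V/def2-TZVP//B3LYP-D3(BJ)/def2-SVP in the gas phase, in electronic energy, above the complex of the two partners. How far have C9-C7 and N4-C5 come at that transition state? The two forming bonds have made 28% of their change in bond order at the transition state, on average: by that measure (under 40% early, over 60% late) it is early; where it lies on the way, in per cent of the stretch, is another measure. In the calculation, the path runs in one stage.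

Then C9-C7 and N4-C5 come into view again beyond the transition state. 75% into the stretch of the path in which the bonds change, the electronic energy at B3LYP-D3(BJ)/def2-SVP in the gas phase stands at 13.6 kcal/mol below the complex of the two partners; C9-C7 is 1.75 Å long (bond order 0.86), N4-C5 is 1.99 Å long (0.72). The point at 75% of that stretch is not the path's end: its energy stands 37.7 kcal/mol above the minimum at the product end of the path. The step has a -51.3 kcal/mol reaction energy at B3LYP-D3(BJ)/def2-SVP in the gas phase, in electronic energy, between the minima at the two ends of the path.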